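`C/[N:2]=[CH:4]/C.C[CH2:7][O:9]N`

Which of the bonds C7-N2, O9-C4, C7-O9 and C4-N2 are made, and which are broken, in `C/[N:2]=[CH:4]/C.C[CH2:7][O:9]N>>C[N:2]([CH:4](C)[O:9]N)[CH2:7]C`? A carbon-nitrogen bond forms, a carbon-oxygen bond forms, a carbon-oxygen bond breaks and a carbon-nitrogen double bond becomes a single bond: this pattern the step shares with the other members of its class, steps that start from two molecules, all from a public data set, all recomputed alike. Membership goes by the changing bonds and by which of them share an atom, not by what else the molecules bear; the largest member has 10 non-hydrogen atoms.

What are the two molecules? One is an imine: N2 carries a methyl group and a double bond to C4, and C4 carries a methyl group and one hydrogen. In the other, C7 is the methylene carbon of an ethyl group, and O9 links C7 to an amino nitrogen.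

How do the labelled bonds change? C7-O9 breaks and C7-N2 forms: the ethyl group passes from O9 to N2. O9-C4 forms, and C4-N2 drops to a single bond.

What do the reacting atoms form at the saddle point? N2, C4, O9 and C7 form a ring of four atoms there.

What is new in the product? The two molecules have become one. N2 now bears three carbons: its methyl carbon, C4 and C7. C4 bears its methyl group, its hydrogen, N2 and O9. O9 bears C4 and the amino nitrogen, and C7 bears N2 and its methyl group.

Electronic energies in the gas phase, barriers from the separated molecules; both levels on geometries from B3LYP-D3(BJ)/def2-SVP. This step's barrier is 75.6 kcal/mol at M06-2X/def2-TZVP and 72.9 kcal/mol at ωB97M-V/def2-TZVP: it moves by -2.7 kcal/mol. For that change the class's median is -2.6 kcal/mol over 70 steps computed alike; eight of ten lie between -3.7 kcal/mol and -1.7 kcal/mol; this step lies inside that span. What carries over to a next step computed alike is the barrier at M06-2X/def2-TZVP plus the class's median, with an allowance of 1.1 kcal/mol, as an estimate of the barrier at ωB97M-V/def2-TZVP: the sum lay that near in eight of ten or more of the steps counted. Taken as it is, this step's barrier at M06-2X/def2-TZVP misses the one at ωB97M-V/def2-TZVP by 2.7 kcal/mol; with the median added it reads 73.0 kcal/mol and misses by 0.1 kcal/mol: within the allowance. This step is one of the 70 steps counted.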